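In `C[C:8]#[N+:5][N-:9]c1ccccc1.C[C:4]#[C:6]C=O>>C[c:8]1[n:5][n:9](-c2ccccc2)[c:6](C=O)[c:4]1C` two bonds have to be made, C8-C4 and N9-C6, and the two triple bonds C8-N5 and C4-C6 have to give up bond order while their atoms stay joined. The step drawn here, read from left to right, is a 1,3-dipolar cycloaddition of a nitrile imine to an alkyne. The nitrile imine `C[C:8]#[N+:5][N-:9]c1ccccc1` reacts through the three-atom chain C8, N5, N9. C8 bears a methyl group and is triple-bonded to N5. N5 carries a formal positive charge and is singly bonded to N9, which carries a formal negative charge and bears a phenyl ring. The two ends of this chain are C8 and N9, and N5 in the middle takes on no new bond. The alkyne `C[C:4]#[C:6]C=O` offers two reacting atoms, C4 and C6, joined by a triple bond. C4 bears a methyl group, and C6 bears an aldehyde group. As drawn, the new bond C8-C4 joins two carbons that each carry a methyl group, and the new bond N9-C6 joins the phenyl-bearing nitrogen to the aldehyde-bearing carbon. No hydrogen moves and no atom leaves, so every atom of both molecules is found in the product. The product `C[c:8]1[n:5][n:9](-c2ccccc2)[c:6](C=O)[c:4]1C` holds a new five-membered ring of three carbons and two adjacent nitrogens, closed by C8-C4 and N9-C6. Written with alternating bonds, this ring shows that C8-N5 drops to a double bond and C4-C6 drops to a double bond. C8 and C4 each keep their methyl group, C6 its aldehyde group and N9 its phenyl ring, and the formal charges on N5 and N9 are gone. Counted from the complex of the two partners: electronic energies, gas phase, geometries from B3LYP-D3(BJ)/def2-SVP throughout. The two molecules first bind to a complex that lies 6.2 kcal/mol below them at B3LYP-D3(BJ)/def2-SVP; from the separated molecules the saddle point stands at 0.0 kcal/mol: the barriers here count from the complex, where the climb starts. The depth of the complex is no sharp number here: in a double-zeta basis close partners borrow each other's basis functions, and that lowers both the complex and the transition state by a few kcal/mol against the separated molecules. Between B3LYP-D3(BJ)/def2-SVP and ωB97M-V/def2-TZVP this step's barrier moves by +2.9 kcal/mol: from 6.2 kcal/mol to 9.1 kcal/mol. Among the 153 steps of its class computed alike the median move is +1.8 kcal/mol; between +0.7 kcal/mol and +2.9 kcal/mol lie eight of ten: this step lies at the upper edge of that span. The barrier at B3LYP-D3(BJ)/def2-SVP with the class's median added came within 1.1 kcal/mol of the barrier at ωB97M-V/def2-TZVP in eight of ten or more of these steps: allow for as much on a next step of the class. On this step itself 6.2 kcal/mol with the median added gives 8.0 kcal/mol, 1.1 kcal/mol from the 9.1 kcal/mol at ωB97M-V/def2-TZVP: within that allowance; with nothing added the two barriers lie 2.9 kcal/mol apart; this step is itself among the 153 steps counted.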